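On seeing `n1c(n[nH]c1N1CCN(CC1)C[CH:7]=[CH2:1])N.C1(CCCCC1)[C:4]#[N+:2][O-:5]>>c1(n[nH]c(N2CCN(CC2)C[C@@H:7]2[O:5][N:2]=[C:4]([CH2:1]2)C2CCCCC2)n1)N`, the forecaster reasoned that both new bonds would form in one step but at unequal rates. This is a cycloaddition of a nitrile oxide to a terminal alkene.

In the substrate, C1 is the terminal alkene carbon, and C7 carries the methylene group that joins the alkene to a piperazine nitrogen. The other piperazine nitrogen bears an aminotriazole ring. In the cyclohexyl nitrile oxide, C4 bears the cyclohexyl group and is triply bonded to N2, which carries O5. In the product, C1-C4 and C7-O5 are new bonds, the C1-C7 double bond has become a single bond, and C4 and N2 are joined by a double bond. The product holds a new five-membered ring.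

The forecaster judged the alkene unactivated, with the piperazine nitrogen adding only a small inductive effect. The forecaster judged the cyclohexyl group a mild donor without conjugation, and it reasoned that the dipole should behave like a simple alkyl nitrile oxide. The forecaster expected a strongly exothermic reaction, and it expected an early transition state with both forming bonds long. The forecaster reasoned that carbon-carbon bond formation would run ahead of carbon-oxygen bond formation. The forecaster pictured the bending dipole reaching the alkene first through its carbon end. The forecaster judged substitution at C7 a further reason for a longer distance to O5.

For the barrier, the forecaster reasoned from simple pairs of nitrile oxide and alkene, counted from separated partners. The forecaster assumed that the two partners here would enjoy some stabilisation in the gas phase, from dispersion and possibly from contact between the polar dipole and the triazole or amino group. It reasoned that part of this stabilisation would be gone at the transition state, so the barrier here should exceed those of the simple pairs.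

OrbMol v2 (a neural network potential) gave both energies and geometries. The potential mimics ωB97M-V with def2-TZVPD. A small network trained on similar steps at the potential's target DFT level corrected geometries and energies alike. Values are gas-phase electronic energy, counted from the partners' complex. The step as a whole carries a -40.8 kcal/mol reaction energy from the first minimum to the last. The climb to the transition state comes out as a 19.8 kcal/mol barrier. The blind forecast of 16.0 kcal/mol for the barrier lies 3.8 kcal/mol under the calculated value. Just one starting arrangement and conformer of the partners was followed.

How far have the bonds changed at the saddle point? GFN2-xTB yielded the Wiberg bond orders and the charges. Among the bonds of the reactants, the calculation yields a bond order of 1.67 for C1-C7 at the saddle, a bond order of 2.09 for C4-N2 and a bond order of 1.34 for N2-O5. The new bonds stand at a bond order of 0.30 for C1-C4 and a bond order of 0.19 for C7-O5.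

The distances come next, with the product as reference: it has C1-C4 at 1.50 Å at the path's product end and C7-O5 measuring 1.44 Å at the product end of the path. The computed saddle point has C1-C4 measuring 2.11 Å. The guess of 2.25 Å for C1-C4 is 0.14 Å longer than the calculated value. For the carbon-oxygen contact, the same structure has a C7-O5 distance of 2.32 Å at the saddle. The forecast of 2.40 Å for C7-O5 is 0.08 Å longer than the calculated value.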